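Groups on the reacting atoms, read straight off the drawing: `c1ccc([N+:4](=[CH2:7])[O-:3])cc1.N#CC[C:5]#[CH:6]>>N#CC[C:5]1=[CH:6][O:3][N:4](c2ccccc2)[CH2:7]1`. The left molecule is a nitrone. N4 carries the phenyl ring and a formal positive charge, O3 sits on N4 with a formal negative charge, and C7, the carbon end of the dipole, is a plain methylene end with two hydrogens and no other substituent. The right molecule is a terminal alkyne. C6 is the terminal carbon and has one hydrogen. C5 is the substituted carbon; its substituent is a methylene group, and that methylene bears the cyano group. Note for later: the phenyl ring stands directly on N4, while the cyano group stands one carbon away from C5. Each new bond joins an end of the dipole to an alkyne carbon: C7-C5 forms at the carbon end, and O3-C6 forms at the oxygen end. In the same step C7-N4 drops to a single bond and C5-C6 drops to a double bond. New in the product is a ring of five atoms, with N4 and O3 now free of formal charge.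

For this reaction's class there is a card (a summary in numbers, counted over reactions of one class), made from 39 reactions that we computed ourselves; as drawn, each is a 1,3-dipolar cycloaddition of a nitrone to an alkyne; these reactions all pair a nitrone with a terminal alkyne; where a reaction has more than one path, the card counts the one that bonds the substituted carbon of the alkyne to the carbon end of the dipole. Measured from the separated molecules, every barrier here is an electronic energy at ωB97M-V/def2-TZVP//B3LYP-D3(BJ)/def2-SVP in the gas phase. 11.8 kcal/mol is the card's median barrier, and 9.1 kcal/mol to 13.7 kcal/mol holds eight of ten of its barriers. The card checks itself: one member is left out and estimated by the median of the rest, and so each in turn; the mean miss is 1.8 kcal/mol, and for 62% of the members the estimate comes within two kcal/mol. This reaction's own estimate, made without it, is 11.8 kcal/mol. Calculated, this reaction's barrier is 9.1 kcal/mol. Of the card's barriers eight in ten fill a range, and this one lies at its lower edge, within 0.1 kcal/mol of that end. The estimate missed by 2.7 kcal/mol, too high; that is larger than the card's mean error of 1.8 kcal/mol. At the saddle point, for C7-C5 the card's middle eight tenths run from 2.16 Å to 2.26 Å, the card's estimate is 2.23 Å, the calculated length 2.22 Å; for O3-C6 the card's middle eight tenths run from 1.98 Å to 2.12 Å, the card's estimate is 2.07 Å, the calculated length 2.13 Å.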